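`N#Cc1cccc([N:1]2[CH2:3][CH2:7][C:8]2=O)c1`

N1 carries an aryl ring with a cyano group meta to it, and C8 carries the carbonyl oxygen. C3 and C7 are plain methylene carbons. The ring has four members and holds an amide. The step as drawn: `N#Cc1cccc([N:1]2[CH2:3][CH2:7][C:8]2=O)c1>>N#Cc1cccc([N:1]=[C:8]=O)c1.[CH2:3]=[CH2:7]`.

The step drawn here, read from left to right, is a [2+2] cycloreversion of a beta-lactam to an alkene and an isocyanate.

Straight from the drawing: C7-C8 breaks, C3-N1 breaks, C3-C7 rises to a double bond and N1-C8 gains double-bond character.

The forecaster reasoned that a concerted fragmentation of this kind would be formally forbidden and should pay for that in its barrier. The forecaster thought the loss of the four-membered ring should help somewhat. It expected the cyano-bearing aryl ring to pull the nitrogen lone pair away from the carbonyl and to ease negative charge on N1, so the barrier should sit a bit below that of the plain unsubstituted ring. For the overall energy, the forecaster expected the released ring to be set against two sigma bonds traded for two pi bonds and against lost amide conjugation, and it concluded that the step should end uphill in electronic energy.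

Now the height of the saddle point, which can be quoted as several numbers. Barriers are counted from the reactant at its lowest located minimum; unless something else is named they are given in electronic energy, in the gas phase, at ωB97M-V/def2-TZVP//B3LYP-D3(BJ)/def2-SVP. The calculation finds a barrier of 60.1 kcal/mol in electronic energy above the reactant at its lowest located minimum at ωB97M-V/def2-TZVP//B3LYP-D3(BJ)/def2-SVP in the gas phase. The blind forecast of 50.0 kcal/mol for the barrier in electronic energy above the reactant at its lowest located minimum at ωB97M-V/def2-TZVP//B3LYP-D3(BJ)/def2-SVP in the gas phase came out 10.1 kcal/mol too low. The full step carries a 21.6 kcal/mol reaction energy in electronic energy between the separate, relaxed molecules of the two sides at ωB97M-V/def2-TZVP//B3LYP-D3(BJ)/def2-SVP in the gas phase. The blind forecast of 10.0 kcal/mol for the reaction energy in electronic energy between the separate, relaxed molecules of the two sides at ωB97M-V/def2-TZVP//B3LYP-D3(BJ)/def2-SVP in the gas phase came out 11.6 kcal/mol too low.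

Next, the kind of energy, starting from that bare electronic barrier. Zero-point energy on top gives a barrier of 56.6 kcal/mol in electronic energy with zero-point energy above the reactant at its lowest located minimum at ωB97M-V/def2-TZVP//B3LYP-D3(BJ)/def2-SVP in the gas phase. As enthalpy, the climb stands at a barrier of 57.2 kcal/mol in enthalpy above the reactant at its lowest located minimum at ωB97M-V/def2-TZVP//B3LYP-D3(BJ)/def2-SVP in the gas phase. Free energy comes next, with a barrier of 55.5 kcal/mol in free energy (harmonic, 1 atm) above the reactant at its lowest located minimum at ωB97M-V/def2-TZVP//B3LYP-D3(BJ)/def2-SVP in the gas phase. Treating the low modes after Grimme gives a barrier of 56.0 kcal/mol in free energy (low modes after Grimme, 1 atm) above the reactant at its lowest located minimum at ωB97M-V/def2-TZVP//B3LYP-D3(BJ)/def2-SVP in the gas phase.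

A standard state is the fixed reference at which a free energy is quoted, and for dissolved molecules that reference is a molar concentration of each species, where a gas would take a pressure.

With that reference I note a barrier of 55.5 kcal/mol in free energy (harmonic, 1 M) above the reactant at its lowest located minimum at ωB97M-V/def2-TZVP//B3LYP-D3(BJ)/def2-SVP in the gas phase and a barrier of 56.0 kcal/mol in free energy (low modes after Grimme, 1 M) above the reactant at its lowest located minimum at ωB97M-V/def2-TZVP//B3LYP-D3(BJ)/def2-SVP in the gas phase.

Now the level of theory, keeping the geometries fixed. On the geometries optimised at B3LYP-D3(BJ)/def2-SVP, the saddle point's and those of the minima on both sides, the barrier in electronic energy above the reactant at its lowest located minimum in the gas phase comes to 57.9 kcal/mol at B3LYP-D3(BJ)/def2-SVP, 55.7 kcal/mol at B3LYP-D3(BJ)/6-31G(d), 62.6 kcal/mol at M06-2X/6-31G(d), 66.9 kcal/mol at ωB97X-D/def2-SVP and 60.1 kcal/mol at ωB97M-V/def2-TZVP. Set against the geometry's own level, going from B3LYP-D3(BJ)/def2-SVP to B3LYP-D3(BJ)/6-31G(d)//B3LYP-D3(BJ)/def2-SVP, in electronic energy in the gas phase, lowers the barrier, counted from the reactant at its lowest located minimum, by 2.1 kcal/mol. Next, going from B3LYP-D3(BJ)/def2-SVP to M06-2X/6-31G(d)//B3LYP-D3(BJ)/def2-SVP, in electronic energy in the gas phase, raises the barrier, counted from the reactant at its lowest located minimum, by 4.8 kcal/mol. And going from B3LYP-D3(BJ)/def2-SVP to ωB97X-D/def2-SVP//B3LYP-D3(BJ)/def2-SVP, in electronic energy in the gas phase, raises the barrier, counted from the reactant at its lowest located minimum, by 9.0 kcal/mol.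

Continuum solvent comes last, two models for each of two media. Going from the gas phase to a conductor-like polarizable continuum model of acetonitrile at B3LYP-D3(BJ)/def2-SVP, in electronic energy, moves the barrier, counted from the reactant at its lowest located minimum, by 0.2 kcal/mol, which counts as about the same, and going from the gas phase to the SMD (solvation model based on density) continuum model of acetonitrile at B3LYP-D3(BJ)/def2-SVP, in electronic energy, moves the barrier, counted from the reactant at its lowest located minimum, by 0.7 kcal/mol, which counts as about the same. The second medium gets the same two treatments. Going from the gas phase to a conductor-like polarizable continuum model of toluene at B3LYP-D3(BJ)/def2-SVP, in electronic energy, moves the barrier, counted from the reactant at its lowest located minimum, by 0.1 kcal/mol, which counts as about the same, and going from the gas phase to the SMD (solvation model based on density) continuum model of toluene at B3LYP-D3(BJ)/def2-SVP, in electronic energy, moves the barrier, counted from the reactant at its lowest located minimum, by 0.9 kcal/mol, which counts as about the same.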